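In `CCC(=O)[C:5]1=[C:7](C(F)(F)F)[O:2][C:4](=[O:9])[C:6]1=[O:10]>>CCC(=O)[C:5]([C:7](C(F)(F)F)=[O:2])=[C:6]=[O:10].[C-:4]#[O+:9]`, two bonds have to be broken, O2-C4 and C4-C6, and no bond has to be made between atoms that start apart. As drawn, from left to right, this step is a loss of carbon monoxide from a furan-2,3-dione to an alpha-oxoketene. The reactant `CCC(=O)[C:5]1=[C:7](C(F)(F)F)[O:2][C:4](=[O:9])[C:6]1=[O:10]` is a five-membered ring of C5, C7, O2, C4 and C6, with a carbon-carbon double bond between C5 and C7. O2 is the sole ring heteroatom and links C7 to C4. C4 is the carbonyl carbon of a cyclic ester: it bears the exocyclic oxygen O9 and is bonded to O2 and C6. C6 is a ketone carbon: it bears the exocyclic oxygen O10 and is bonded to C4 and C5. C5 carries a propanoyl group, and C7 carries a trifluoromethyl group. C4 leaves with O9 as the diatomic product `[C-:4]#[O+:9]`. C4-O9 rises to a triple bond, and the drawing places a formal negative charge on C4 and a formal positive charge on O9. No ring remains in the open-chain product `CCC(=O)[C:5](=[C:6]=[O:10])[C:7](=[O:2])C(F)(F)F`. There, O2-C7 rises to a double bond, and C7 becomes a ketone carbon attached to the trifluoromethyl group. C5-C7 drops to a single bond. C6-C5 rises to a double bond, and C6 stands between C5 and O10 as the central carbon of two cumulated double bonds. The barriers told here are electronic energies, all at B3LYP-D3(BJ)/def2-SVP; the structures are the gas-phase ones throughout, and a solvent model is laid on them in single-point calculations; each barrier stands above the reactant at its lowest located minimum. This step's barrier stands at 26.4 kcal/mol in the gas phase and at 27.3 kcal/mol in a conductor-like polarizable continuum model of toluene; that makes a shift of +0.9 kcal/mol. Looking at all 368 counted steps of this class, a median shift of +1.7 kcal/mol is found, and a span of +0.9 kcal/mol to +2.0 kcal/mol for eight of ten; this step, itself counted, lies at the lower edge of that span. If a further step of this class is in question, to get the barrier in the conductor-like model of toluene, add 1.7 kcal/mol to the one in the gas phase; the margin that goes with the estimate is 0.8 kcal/mol, the span's greatest distance from the median; the margin is as wide as the shift scatters in the class and says nothing of a model's accuracy. Worked through for this step, 26.4 kcal/mol plus 1.7 kcal/mol equals 28.1 kcal/mol; computed in the conductor-like model of toluene, the barrier is 27.3 kcal/mol, so that 0.8 kcal/mol lies between the two, inside the margin; the barrier in the gas phase, left as it is, lies 0.9 kcal/mol from the value computed in the conductor-like model of toluene.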